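On seeing `CNC(=O)/C=C1/COc2c([c:5](OS(c3ccccc3)(=O)=O)[cH:6][cH:9]c21)C.[CH3:4]>>C1(=C\C(=O)NC)/COC2=C(C)[C:5]([C@@H:6]([CH3:4])[CH:9]=C12)OS(=O)(c1ccccc1)=O`, the forecaster thought that the ring would have to give up its aromatic stabilization. The forecaster reasoned that the developing carbon-carbon bond should repay part of that cost.

The change drawn is an addition of a small carbon radical to a ring carbon of a six-membered aromatic ring. The one new bond is C6-C4, and nothing drawn breaks. In the substrate C6 bears hydrogen and C5 bears the oxygen of the sulfonate ester. In the product C6 bears hydrogen and the methyl group, and the radical centre is drawn on C5. C6-C5 and C9-C6 drop to a single bond.

How high should the barrier be? The forecaster judged that addition to a plain benzene ring should have a modest barrier. It reasoned that the spin in the adduct would sit on C5, on C9 and on the ring carbon para to C6. The forecaster argued that the ether oxygen there and the sulfonate oxygen on C5 could each give a small stabilization. It assumed that the exocyclic alkene with its amide group would offer little direct delocalization. It thought that electron withdrawal by the sulfonate ester should mildly favour the slightly nucleophilic methyl radical. The forecaster concluded that the barrier should lie a little below that of benzene.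

How long should the new bond be at the saddle point? The forecaster reasoned that an exothermic addition should have an early transition state. It expected the forming C6-C4 bond to be long there.

Counting starts at the isolated molecules, in gas-phase electronic energy. The neural network potential OrbMol v2 produced coordinates and energies.

How high is the barrier in the calculation? The addition of the methyl radical to C6 faces a 9.5 kcal/mol barrier. The blind guess of 7.5 kcal/mol for the barrier came out 2.0 kcal/mol too low. The path started from one starting conformer.

And how do the two sides compare? The step comes out with a reaction energy of -14.3 kcal/mol, between the isolated, relaxed molecules of the two sides.

What is the state of the two ring bonds at C6? One of them shows C6-C5 of length 1.39 Å at the path's reactant end, C6-C5 at 1.42 Å in the transition structure and C6-C5 at 1.50 Å at the path's product end. The other shows C9-C6 of length 1.38 Å at the path's start, C9-C6 at 1.41 Å in the transition state and C9-C6 at 1.50 Å in the path's last minimum.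

What of the new bond? The calculation finds C6-C4 measuring 1.54 Å in the path's last minimum and C6-C4 at 2.16 Å in the transition structure. The guess of 2.30 Å for C6-C4 came out 0.14 Å too long. The potential was fitted to ωB97M-V with def2-TZVPD. A shift fitted to DFT on similar steps raised the energy of the separated reactants by four tenths of a kcal/mol.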